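The ketene `C[C:9](Cl)=[C:7]=O` carries a methyl group and a chlorine atom on C9, and C9 is doubly bonded to C7, which in turn holds a terminal oxygen atom by a second double bond. The aldehyde `CO[C@@H](C)[CH:1]=[O:8]` has its carbonyl group at C1 and O8. C1 bears one hydrogen atom and is joined to a neighbouring stereocentre, a carbon that holds a methoxy group, a methyl group and a hydrogen atom. The reaction as drawn is `C[C:9](Cl)=[C:7]=O.CO[C@@H](C)[CH:1]=[O:8]>>CO[C@@H](C)[C@@H:1]1[C@:9](C)(Cl)[C:7](=O)[O:8]1`. The step drawn here, read from left to right, is a [2+2] cycloaddition of a ketene with a carbonyl compound to a beta-lactone.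

Two bonds form, and each links the ketene to the aldehyde. C9-C1 is a new bond between the carbon with the methyl group and the chlorine atom and the aldehyde carbon. C7-O8 is a new bond between the carbonyl carbon of the ketene and the aldehyde oxygen. Within the ketene, C9-C7 drops to a single bond. Within the aldehyde, C1-O8 drops to a single bond. The terminal oxygen atom on C7 keeps its double bond, and the methoxy-bearing stereocentre takes part in none of these bond changes. The product `CO[C@@H](C)[C@@H:1]1[C@:9](C)(Cl)[C:7](=O)[O:8]1` contains a new four-membered ring made up of C1, C9, C7 and O8. In that ring C9 is a quaternary carbon bearing the methyl group and the chlorine atom, C7 is the carbonyl carbon of the lactone, and C1 bears the hydrogen atom and the methoxy-bearing side chain. C1 and C9 are both drawn as stereocentres with a defined configuration, which gives the product three stereocentres.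

Electronic energies in the gas phase, barriers from the separated molecules; both levels on geometries from B3LYP-D3(BJ)/def2-SVP. 26.0 kcal/mol at B3LYP/def2-SVP, 17.7 kcal/mol at B3LYP-D3(BJ)/def2-SVP: this step's barrier moves by -8.3 kcal/mol between the two. Over 357 steps of the class, computed alike, that change has a median of -5.8 kcal/mol; its middle eight tenths run from -7.6 kcal/mol to -4.4 kcal/mol: this step lies under the lower end of that span. A next step of this class computed alike: its barrier at B3LYP/def2-SVP plus the class's median, give or take 1.8 kcal/mol, is what to expect at B3LYP-D3(BJ)/def2-SVP: it held in eight of ten or more of these steps. For this step the sum is 20.2 kcal/mol and the barrier at B3LYP-D3(BJ)/def2-SVP 17.7 kcal/mol: 2.5 kcal/mol apart, outside the allowance.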